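Which bonds have to be made and broken here, and between which named atoms? You read them off the reaction as drawn: `[CH3:3][OH:1].COC(C[C:4](C)=[O:7])OC>>[CH2:3]=[O:1].COC(C[C@@H:4](C)[OH:7])OC`. As drawn, from left to right, this step is an uncatalysed transfer of two hydrogens from an alcohol to a carbonyl group.

What are the two molecules? The alcohol is methanol, `[CH3:3][OH:1]`: C3 carries O1, H3 and two further hydrogens, and O1 carries H1. The carbonyl partner is the ketone `COC(C[C:4](C)=[O:7])OC`: C4 is double-bonded to O7 and bears a methyl group and a methylene group, and that methylene group leads on to a carbon with two methoxy groups.

Now take the hydrogens one at a time. Which atom gives up H3? C3 does: H3-C3 breaks, and H3-C4 forms. And H1? O1 gives it up: O1-H1 breaks, and H1-O7 forms. What happens to the two carbon-oxygen bonds? C3-O1 rises to a double bond, and C4-O7 drops to a single bond. What do you get? You get formaldehyde, `[CH2:3]=[O:1]`, and the secondary alcohol `COC(C[C@@H:4](C)[OH:7])OC`, in which C4 now bears the former H3, O7 now bears the former H1, and C4 is drawn as a stereocentre.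

One level throughout, B3LYP-D3(BJ)/def2-SVP, gas phase, geometries and harmonic frequencies included; in this class two molecules meet at the saddle point; each barrier is taken from the separated molecules. To the electronic barrier is added the change in zero-point energy, the energy that a molecule's vibrations keep even at absolute zero. This step's barrier: 21.5 kcal/mol in electronic energy, 19.3 kcal/mol with zero-point energy; the correction is -2.2 kcal/mol. In the 131 steps counted for this class the median correction is -2.4 kcal/mol, four in five from -2.9 kcal/mol to -2.0 kcal/mol; this step's correction lies inside that range. For a further step of the class: its electronic barrier less 2.4 kcal/mol, margin 0.5 kcal/mol: enough in at least four of five counted steps. Applied here the rule yields 19.1 kcal/mol, the calculation 19.3 kcal/mol; that leaves 0.2 kcal/mol, which is inside the margin. This step's electronic barrier is better taken from ωB97M-V/def2-TZVP, which on the same geometries gives 31.6 kcal/mol.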